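Let us put the 4-pyridyl case on the board: `O=[C:4]1[CH2:6]/[C:3](=C\c2ccncc2)[O:2]1>>O=[C:4]=[CH2:6].C(c1ccncc1)=[C:3]=[O:2]`. The drawn reactant has a four-membered ring with one oxygen in it, a carbonyl group, a methylene group and a carbon that carries an exocyclic double bond. Two ring bonds break, C6-C3 and C4-O2. C4 and C6 leave as the parent ketene `C=C=O`, and C3 and O2 leave as a substituted ketene `[O:2]=[C:3]=Cc1ccncc1`. The exocyclic carbon carries the group we vary, and it sits next to C3, a reacting atom. In this member the group is 4-pyridyl. Its partner is `O=C1C/C(=C\OC(F)(F)F)O1`, with the same ring and a trifluoromethoxy group in that position, and it gives `O=C=COC(F)(F)F` beside the same parent ketene. The change therefore sits outside the ring, on what ends up as the terminal carbon of the substituted ketene.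

The forecaster mistakenly reasoned that the bonding at that carbon would change most, though that carbon keeps its bonds as drawn and the changes are at the ring atoms O2, C3, C4 and C6. The forecaster reasoned that a conjugating aryl ring on a ketene terminus would stabilise the cumulene by delocalisation. It expected the transition state to share that benefit. The forecaster argued that the oxygen of the trifluoromethoxy group would act as a pi donor and stabilise the reactant. It expected that group to give the forming cumulene no conjugative stabilisation. It concluded that the 4-pyridyl member would have the lower barrier, and it guessed a size for the gap.

Energies are given in electronic energy at ωB97M-V/def2-TZVP//B3LYP-D3(BJ)/def2-SVP in the gas phase, unless something else is named, and a barrier is counted from the reactant at its lowest located minimum. On the direction of the effect, the blind forecast that the 4-pyridyl member would have the lower barrier does not hold: the barrier in electronic energy above the reactant at its lowest located minimum at ωB97M-V/def2-TZVP//B3LYP-D3(BJ)/def2-SVP in the gas phase for the trifluoromethoxy member, 44.4 kcal/mol, is lower than that for the 4-pyridyl member, 48.3 kcal/mol. The blind forecast of 4.0 kcal/mol for the gap by which the 4-pyridyl member would lie below the other, both barriers taken in electronic energy above the reactant at its lowest located minimum at ωB97M-V/def2-TZVP//B3LYP-D3(BJ)/def2-SVP in the gas phase, came out 7.9 kcal/mol too large. From one member to the other, the barrier in electronic energy above the reactant at its lowest located minimum at ωB97M-V/def2-TZVP//B3LYP-D3(BJ)/def2-SVP in the gas phase of the 4-pyridyl member lies 3.9 kcal/mol above that of the trifluoromethoxy member.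

Now we look at each saddle point in turn. The bond orders are of Wiberg's kind, in the IAO basis and the charges are IAO charges, at B3LYP-D3(BJ)/def2-SVP. The varied group stands next to C3, and C6-C3 is the ring bond at that atom. Our question at the board is how long each of the two ring bonds is. The 4-pyridyl member shows C6-C3 at 1.65 Å and C4-O2 at 2.35 Å at the transition state of the 4-pyridyl member, and the trifluoromethoxy member shows C6-C3 at 1.63 Å and C4-O2 at 2.39 Å at the transition state of the trifluoromethoxy member. The two members are about the same in the C6-C3 distance, the charge on C6, the charge on C4 and the charge on O2, all at the transition state. Then we put the carbon-oxygen bond of the two members side by side: C4-O2 at the transition state of the 4-pyridyl member, 2.35 Å, is shorter than that bond at the transition state of the trifluoromethoxy member, 2.39 Å. How do the two ring bonds stand within each member? At the transition state of the 4-pyridyl member, C4-O2 is further along than C6-C3, and C4-O2 is further along than C6-C3 at the transition state of the trifluoromethoxy member. Along the path, the transition state is central in both members.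

What sits on C3 itself, the atom beside the varied group? The charge on C3 at the transition state of the 4-pyridyl member, 0.30 e, is more positive than that at the transition state of the trifluoromethoxy member, 0.27 e.

Where does the step end for the two members? The reaction energy in electronic energy between the separate, relaxed molecules of the two sides at ωB97M-V/def2-TZVP//B3LYP-D3(BJ)/def2-SVP in the gas phase for the trifluoromethoxy member, 35.0 kcal/mol, is higher than that for the 4-pyridyl member, 26.7 kcal/mol.

To close the board, the barrier in electronic energy above the reactant at its lowest located minimum at B3LYP-D3(BJ)/def2-SVP in the gas phase for the 4-pyridyl member, 47.5 kcal/mol, is higher than that for the trifluoromethoxy member, 44.1 kcal/mol.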